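`C=C/[CH:7]=[N+:6](/C)[O-:5].C/[CH:2]=[N:3]/C`

Look at the ring of five atoms in which the bonds change: C7, N6, O5, N3 and C2, as `C=C/[CH:7]=[N+:6](/C)[O-:5].C/[CH:2]=[N:3]/C>>C=C[C@H:7]1[N:6](C)[O:5][N:3](C)[C@H:2]1C` draws them. On the left, C7 carries a vinyl group, N6 carries a methyl group and the formal positive charge, and O5 carries the formal negative charge. In the partner, C2 and N3 each carry a methyl group. What must happen? C7-C2 forms and O5-N3 forms, so two new bonds close the ring. C7-N6 drops to a single bond, and C2-N3 drops to a single bond. The saddle point we follow is the exo one.

As drawn, from left to right, this step is a 1,3-dipolar cycloaddition of a nitrone to an imine. This way round is computed here as a rival to the other one; whether partners of these two kinds take it in an experiment is not said here.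

How high is that saddle point, and how far does the answer depend on what you choose to count? Settle the convention now: the level is ωB97M-V/def2-TZVP//B3LYP-D3(BJ)/def2-SVP in the gas phase and the energies are given in electronic energy, unless something else is named; a barrier is counted from the separated molecules. On that footing, the calculation gives a 33.5 kcal/mol barrier in electronic energy above the separated molecules at ωB97M-V/def2-TZVP//B3LYP-D3(BJ)/def2-SVP in the gas phase.

Switch on zero-point energy, and what do you get? You arrive at a 35.0 kcal/mol barrier in electronic energy with zero-point energy above the separated molecules at ωB97M-V/def2-TZVP//B3LYP-D3(BJ)/def2-SVP in the gas phase. Going from electronic energy to electronic energy with zero-point energy at B3LYP-D3(BJ)/def2-SVP in the gas phase raises the barrier, counted from the separated molecules, by 1.5 kcal/mol.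

And enthalpy? Here you find a 34.1 kcal/mol barrier in enthalpy above the separated molecules at ωB97M-V/def2-TZVP//B3LYP-D3(BJ)/def2-SVP in the gas phase. Going from electronic energy to enthalpy at B3LYP-D3(BJ)/def2-SVP in the gas phase moves the barrier, counted from the separated molecules, by 0.6 kcal/mol, which counts as about the same.

Now for free energy. The free energy of activation is the free-energy difference between the saddle point and the separated reactants at a chosen temperature and standard state. Taken harmonically, the step shows a 48.2 kcal/mol barrier in free energy (harmonic, 1 atm) above the separated molecules at ωB97M-V/def2-TZVP//B3LYP-D3(BJ)/def2-SVP in the gas phase. Going from electronic energy to free energy (harmonic, 1 atm) at B3LYP-D3(BJ)/def2-SVP in the gas phase raises the barrier, counted from the separated molecules, by 14.7 kcal/mol.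

What about the low modes? Treating them differently gives a 48.5 kcal/mol barrier in free energy (low modes after Grimme, 1 atm) above the separated molecules at ωB97M-V/def2-TZVP//B3LYP-D3(BJ)/def2-SVP in the gas phase. Going from electronic energy to free energy (low modes after Grimme, 1 atm) at B3LYP-D3(BJ)/def2-SVP in the gas phase raises the barrier, counted from the separated molecules, by 15.0 kcal/mol.

And the standard state? You then reach a 46.3 kcal/mol barrier in free energy (harmonic, 1 M) above the separated molecules at ωB97M-V/def2-TZVP//B3LYP-D3(BJ)/def2-SVP in the gas phase, or a 46.6 kcal/mol barrier in free energy (low modes after Grimme, 1 M) above the separated molecules at ωB97M-V/def2-TZVP//B3LYP-D3(BJ)/def2-SVP in the gas phase. For the first of these, going from electronic energy to free energy (harmonic, 1 M) at B3LYP-D3(BJ)/def2-SVP in the gas phase raises the barrier, counted from the separated molecules, by 12.8 kcal/mol. For the second, going from electronic energy to free energy (low modes after Grimme, 1 M) at B3LYP-D3(BJ)/def2-SVP in the gas phase raises the barrier, counted from the separated molecules, by 13.1 kcal/mol.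

What does another level do to the same structures? Keeping the structures of the saddle point and of the minima on both sides as B3LYP-D3(BJ)/def2-SVP gave them, the barrier in electronic energy above the separated molecules in the gas phase is 28.9 kcal/mol at B3LYP-D3(BJ)/def2-SVP, 28.2 kcal/mol at B3LYP-D3(BJ)/6-31G(d), 35.1 kcal/mol at B3LYP-D3(BJ)/def2-TZVP, 35.2 kcal/mol at ωB97X-D/def2-TZVP and 33.5 kcal/mol at ωB97M-V/def2-TZVP.

Now take each against the geometry's own level. To begin with, in electronic energy in the gas phase, the change from B3LYP-D3(BJ)/def2-SVP to B3LYP-D3(BJ)/6-31G(d)//B3LYP-D3(BJ)/def2-SVP moves the barrier, counted from the separated molecules, by 0.7 kcal/mol, which counts as about the same. Next, in electronic energy in the gas phase, the change from B3LYP-D3(BJ)/def2-SVP to B3LYP-D3(BJ)/def2-TZVP//B3LYP-D3(BJ)/def2-SVP raises the barrier, counted from the separated molecules, by 6.2 kcal/mol. Then, in electronic energy in the gas phase, the change from B3LYP-D3(BJ)/def2-SVP to ωB97X-D/def2-TZVP//B3LYP-D3(BJ)/def2-SVP raises the barrier, counted from the separated molecules, by 6.3 kcal/mol.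

And if you place a continuum around the molecules? For toluene, going from the gas phase to a conductor-like polarizable continuum model of toluene at B3LYP-D3(BJ)/def2-SVP, in electronic energy, raises the barrier, counted from the separated molecules, by 1.2 kcal/mol, and going from the gas phase to the SMD (solvation model based on density) continuum model of toluene at B3LYP-D3(BJ)/def2-SVP, in electronic energy, raises the barrier, counted from the separated molecules, by 1.6 kcal/mol. For acetonitrile, going from the gas phase to a conductor-like polarizable continuum model of acetonitrile at B3LYP-D3(BJ)/def2-SVP, in electronic energy, raises the barrier, counted from the separated molecules, by 2.1 kcal/mol, and going from the gas phase to the SMD (solvation model based on density) continuum model of acetonitrile at B3LYP-D3(BJ)/def2-SVP, in electronic energy, raises the barrier, counted from the separated molecules, by 1.5 kcal/mol.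

Where does the step lead? The step has a 21.8 kcal/mol reaction energy in electronic energy between the minima at the two ends of the path at B3LYP-D3(BJ)/def2-SVP in the gas phase. It also has a 13.4 kcal/mol reaction energy in electronic energy between the minima at the two ends of the path at ωB97M-V/def2-TZVP//B3LYP-D3(BJ)/def2-SVP in the gas phase.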